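I begin with what the forecaster could see: the structures, the bonds that change, the level and the medium. It saw no number of the calculation. I take the same starting place and read the drawing. Here is the reaction as drawn: `C[C:9]#[N+:8][CH2-:6].C/[CH:2]=[CH:5]/C(F)(F)F>>C[C:9]1=[N:8][CH2:6][C@@H:5](C(F)(F)F)[C@@H:2]1C`. As drawn, from left to right, this step is a 1,3-dipolar cycloaddition of a nitrile ylide to an alkene. Partner A is `[CH2-:6][N+:8]#[C:9]C`, which bears C6, N8 and C9, and partner B is `C/[CH:2]=[CH:5]/C(F)(F)F`, which bears C2 and C5.

I go through the atoms one by one. C6 is the methylene end of partner A and carries the formal negative charge. N8 carries the formal positive charge. C9 bears a methyl group. In partner B, C2 bears a methyl group and C5 bears the trifluoromethyl group. Two bonds form: C9-C2 and C6-C5. The drawn product is a five-membered ring.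

Now I follow the forecaster's reasoning. The forecaster reasoned that the dipole should carry a high-lying filled orbital. It reasoned that the trifluoromethyl group should pull the alkene down in energy. The forecaster expected a small orbital gap between the two. The forecaster judged that the methyl group and the substitution at both alkene carbons should push the barrier the other way. The forecaster concluded that orbital match and distortion should govern the height of the barrier.

Then come the two forming bonds. The forecaster reasoned that C6 should be the most nucleophilic site, which is probably a mistake, since in such a nitrile ylide that site is usually the nitrile carbon, C9. It reasoned that C5 should be the more electron-depleted alkene carbon, which is probably also a mistake, since the trifluoromethyl group tends to leave the far carbon, C2, the more depleted one. The forecaster expected C6-C5 to be the shorter forming bond at the transition state. It expected C9-C2 to be the longer one, since on those premises that bond would rest on a weaker electrophilic interaction. The forecaster reasoned that the step should be strongly exothermic, and it expected an early transition state for that reason.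

That is the whole forecast. Now the calculation, and I commit to the geometry before any energy. The path runs in one stage. I take the methyl-bearing pair of carbons now. The optimised structure has a C9-C2 distance of 2.38 Å at the transition state. The forecast of 2.50 Å for C9-C2 was 0.12 Å too long, which counts as a hit. I move to the other new bond. The saddle point shows a C6-C5 distance of 2.62 Å. The forecast of 2.20 Å for C6-C5 was 0.42 Å too short. The forecast that C6-C5 would be the shorter forming bond does not hold. The closed ring gives me the scale: a C9-C2 distance of 1.53 Å at the product end of the path and a C6-C5 distance of 1.55 Å.

Distances alone leave me short of a measure, so I define one. By bond order is meant the Wiberg bond order in the IAO basis, by charge the IAO charge, at B3LYP-D3(BJ)/def2-SVP. The saddle point has C9-C2 with a bond order of 0.24 at the transition state and C6-C5 with a bond order of 0.19. Two bonds of the partners stand beside them, with C2-C5 with a bond order of 1.64 and C6-N8 with a bond order of 1.48. I convert the new bonds to progress. C9-C2 has made 24% of its change in bond order, and C6-C5 has made 19% of its change in bond order. The two forming bonds have made 21% of their change in bond order on average. I note a synchronicity of 0.88 at the transition state. The blind forecast that the transition state would be early holds: this is an early transition state.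

What about charge between the partners? Partner A has given up 0.16 e of charge at the transition state, and partner B has taken up 0.16 e of charge at the transition state.

Now I need energies. The setting, unless another is named: enthalpy, ωB97M-V/def2-TZVP//B3LYP-D3(BJ)/def2-SVP, the gas phase, with a barrier measured from the complex of the two partners. I start with the frontier orbitals. The gap from the HOMO of partner B to the LUMO of partner A at B3LYP-D3(BJ)/def2-SVP, 7.7 eV, is larger than the gap from the HOMO of partner A to the LUMO of partner B at B3LYP-D3(BJ)/def2-SVP, 4.8 eV. Next comes the cost of deforming each partner. The electronic distortion energy of partner B at B3LYP-D3(BJ)/def2-SVP in the gas phase, 5.9 kcal/mol, is smaller than that of partner A, 8.2 kcal/mol. Against that cost stands an electronic interaction energy of -14.3 kcal/mol between the two distorted partners at the transition state at B3LYP-D3(BJ)/def2-SVP in the gas phase. The whole step ends with a reaction energy that comes to -72.1 kcal/mol between the minima at the two ends of the path, in enthalpy at ωB97M-V/def2-TZVP//B3LYP-D3(BJ)/def2-SVP in the gas phase. One question remains: how high is the climb? The calculation gives a barrier that comes to 7.0 kcal/mol above the complex of the two partners, in enthalpy at ωB97M-V/def2-TZVP//B3LYP-D3(BJ)/def2-SVP in the gas phase. The blind forecast of 11.0 kcal/mol for the barrier in enthalpy above the complex of the two partners at ωB97M-V/def2-TZVP//B3LYP-D3(BJ)/def2-SVP in the gas phase was 4.0 kcal/mol too high.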